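`[H]/N=[C:6](C)/[C:1](=[N:9]\[H])[NH:8]C(N)=O`

As drawn, C6 carries a methyl group and an imine nitrogen, its neighbour C1 carries the imine nitrogen N9, and N8 on C1 carries H8 and a carbamoyl group: `[H]/N=[C:6](C)/[C:1](=[N:9]\[H])[NH:8]C(N)=O>>[H]/N=[CH:6]\C.NC(=O)[N:8]=[C:1]=[NH:9]`. A class here gathers steps in which the same bonds change; in this step a carbon-hydrogen bond forms, a carbon-carbon bond breaks, a hydrogen-nitrogen bond breaks and a carbon-nitrogen single bond becomes a double bond; its fellow members are steps that start from one molecule, from two public data sets, recomputed here. The class takes in which changing bonds share an atom and leaves out all else in a structure; in size the members go up to 9 non-hydrogen atoms.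

The reactant is one open-chain molecule, a urea whose substituted nitrogen N8 is joined to an amidine carbon, C1, and C1 is in turn joined to the imine carbon C6. Each of the two imine nitrogens carries one hydrogen, and neither C1 nor C6 carries any hydrogen in the reactant. C1-C6 breaks, and this separates the molecule into two fragments. N8-H8 breaks as well, and C6-H8 forms. The atom that takes up H8 is the imine carbon C6, and the atom that gives it up is N8, the nitrogen between C1 and the carbonyl carbon. In the same step N8-C1 rises to a double bond. At the saddle point four of the five named atoms form a ring, and the fifth lies outside it. One product, `[H]/N=[CH:6]\C`, is the imine of acetaldehyde: C6 now bears the former H8 where C1 stood. The other, `[NH:9]=[C:1]=[N:8]C(N)=O`, is a carbodiimide: C1 now bears two double bonds, to N8 and N9, and N8 bears the carbamoyl group and no hydrogen.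

Measured from the minimum at the reactant end of the path, the two barriers share one level, B3LYP-D3(BJ)/def2-SVP in the gas phase, which also gave geometries and harmonic frequencies; in this class one molecule passes through the saddle point. The energy that vibrations keep at absolute zero, the zero-point energy, differs between starting point and saddle point: that difference is added to the electronic barrier. The electronic barrier of this step, 91.9 kcal/mol, becomes 85.0 kcal/mol with zero-point energy: the correction amounts to -6.9 kcal/mol. 163 of this class's steps give a median correction of -5.1 kcal/mol; their middle four fifths span -6.6 kcal/mol to -3.5 kcal/mol; the step told here lies under that range. An estimate for a further step of the class: its electronic barrier with 5.1 kcal/mol taken off, give or take 1.6 kcal/mol; at least four counted steps in five bear that out. What the median correction gives here, 86.8 kcal/mol, misses the computed 85.0 kcal/mol by 1.8 kcal/mol: outside the margin.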